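What the forecaster could see: the structures, the bonds that change, the level, the medium and the question. What it could not see: any number from the calculation. The drawing, for rereading cold: `N#CC[N:4]=[N+:2]=[N-:7].COC(C[C:3]#[CH:1])OC>>COC(C[c:3]1[n:7][n:2][n:4](CC#N)[cH:1]1)OC`. As drawn, from left to right, this step is a 1,3-dipolar cycloaddition of an azide to an alkyne. Partner A is `N#CC[N:4]=[N+:2]=[N-:7]`, which bears N2, N4 and N7, and partner B is `[CH:1]#[C:3]CC(OC)OC`, which bears C1 and C3.

Reading the drawing. Partner A is a chain of three nitrogens, N4, N2 and N7, with N4 on a methylene that carries the cyano group. N2 stands in the middle with the formal plus charge, and N7 stands at the end with the formal minus charge. Partner B has a triple bond between C1 and C3. C1 carries the hydrogen, and C3 carries a methylene leading to a carbon with two methoxy groups. Two bonds form, N4-C1 and N7-C3. The product holds a five-membered ring of three nitrogens and two carbons, with the cyanomethyl group on a ring nitrogen and the dimethoxyethyl chain on a ring carbon.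

The forecaster judged both partners essentially unactivated. The forecaster reasoned that the cyano group should withdraw electron density from the azide only weakly through the methylene. The forecaster judged the acetal group to be a spectator. The forecaster concluded that neither group should help the step along much, and that the free energy barrier would be that of a slow reaction. On the geometry, the forecaster mistook N4 for the more electrophilic nitrogen, which in an azide is the terminal one, N7, and pictured C1 as the more nucleophilic carbon. It reasoned that N4-C1 should be the shorter forming bond at the transition state and that N7-C3 to the chain-bearing carbon should be a bit longer. The forecaster reasoned that the step would be strongly exergonic, so bond formation should stand well short of the product. It expected an early transition state.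

Now the calculation. The saddle point comes with a single imaginary frequency of 384i cm-1, and the path runs in one stage. The optimised structure has an N4-C1 distance of 2.22 Å at the transition state. The forecast of 2.15 Å for N4-C1 proved 0.07 Å too short, which counts as a hit. At the other end of the forming ring, the same structure has an N7-C3 distance of 2.19 Å. The forecast of 2.25 Å for N7-C3 proved 0.06 Å too long, which counts as a hit. The motion through the saddle point is worth noting too: of the stretching of the two forming bonds in the imaginary mode, N4-C1 makes up 39%. For comparison, the path ends with an N4-C1 distance of 1.36 Å at the product end of the path and an N7-C3 distance of 1.37 Å.

Energies next. To keep them straight, here the level is ωB97M-V/def2-TZVP//B3LYP-D3(BJ)/def2-SVP in the gas phase, energies are told in free energy (harmonic, 1 M) and a barrier is measured from the separated molecules, save where something else is named. Splitting the climb into distortion and interaction comes before the final figure. The electronic distortion energy of partner A at B3LYP-D3(BJ)/def2-SVP in the gas phase, 18.1 kcal/mol, is larger than that of partner B, 7.3 kcal/mol. The 18.1 kcal/mol of electronic energy to distort partner A, the 7.3 kcal/mol of electronic energy to distort partner B and the electronic interaction energy of -12.5 kcal/mol between them add up to the barrier of 12.9 kcal/mol in electronic energy above the separated molecules at B3LYP-D3(BJ)/def2-SVP in the gas phase.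

A side check on the surroundings belongs here. The barrier, counted from the separated molecules, rises by 1.1 kcal/mol on the way from the gas phase into the SMD (solvation model based on density) continuum model of acetonitrile, at B3LYP-D3(BJ)/def2-SVP, in electronic energy. Likewise, the barrier, counted from the separated molecules, moves by 0.1 kcal/mol on the way from the gas phase into the SMD (solvation model based on density) continuum model of toluene, at B3LYP-D3(BJ)/def2-SVP, in electronic energy: the two values count as about the same.

Back in free energy, keeping the structures of the saddle point and of the minima on both sides as B3LYP-D3(BJ)/def2-SVP gave them, the barrier in free energy (harmonic, 1 M) above the separated molecules in the gas phase is 23.2 kcal/mol at B3LYP-D3(BJ)/def2-SVP, 27.4 kcal/mol at B3LYP/6-31G(d), 26.7 kcal/mol at B3LYP-D3(BJ)/def2-TZVP, 27.3 kcal/mol at M06-2X/6-31G(d) and 28.9 kcal/mol at ωB97M-V/def2-TZVP. The blind forecast of 27.0 kcal/mol for the barrier in free energy (harmonic, 1 M) above the separated molecules at ωB97M-V/def2-TZVP//B3LYP-D3(BJ)/def2-SVP in the gas phase proved 1.9 kcal/mol too low, which counts as a hit. Over the whole step the calculation has a reaction energy of -58.8 kcal/mol at ωB97M-V/def2-TZVP//B3LYP-D3(BJ)/def2-SVP in the gas phase, in free energy (harmonic, 1 M), between the separate, relaxed molecules of the two sides.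

What remains is how far the bonds have come at the saddle point. For the vocabulary, the bond orders are of Wiberg's kind, in the IAO basis and the charges are IAO charges, at B3LYP-D3(BJ)/def2-SVP. The bond order of N4-C1 at the transition state, 0.26, and that of N7-C3, 0.29, are about the same. Inside the two partners the structure shows an N2-N7 bond order of 2.15 at the transition state and a C1-C3 bond order of 2.54.

Charges only mean something in pairs, so each atom gets both ends of the comparison. The path shows a charge of -0.29 e on N4 at the reactant end of the path and a charge of -0.22 e on N4 at the transition state. For the terminal alkyne carbon the pair is a charge of -0.26 e on C1 at the reactant end of the path and a charge of -0.19 e on C1 at the transition state. At the other nitrogen the pair is a charge of -0.15 e on N7 at the reactant end of the path and a charge of -0.14 e on N7 at the transition state. The chain-bearing carbon has a charge of -0.01 e on C3 at the reactant end of the path and a charge of -0.03 e on C3 at the transition state.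

On progress, N4-C1 stands at 21% of its change in bond order, and N7-C3 stands at 22% of its change in bond order. At the transition state, N7-C3 and N4-C1 are about equally far along. The two forming bonds have made 21% of their change in bond order on average at the transition state. As for the position of the saddle point on the path, the blind forecast that the transition state would be early holds: the transition state is early.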